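`C[CH2:1][OH:9].COc1cccc([C:2](C(F)F)=[O:5])c1>>C[CH:1]=[O:9].COc1cccc([C@H:2](C(F)F)[OH:5])c1`

`C[CH2:1][OH:9].COc1ccccc1[C:2](C(F)F)=[O:5]>>C[CH:1]=[O:9].COc1ccccc1[C@H:2](C(F)F)[OH:5]`

Taken from left to right as drawn, the one reaction is an uncatalysed transfer of two hydrogens from an alcohol to a carbonyl group and so is the other.

Same in both: ethanol stands on the left-hand side and acetaldehyde on the right-hand side. In the ethanol, C1 bears H1 and O9, and O9 bears H9. Its partner on the left-hand side is a ketone: C2 is doubly bonded to O5 and carries a difluoromethyl group and a methoxyphenyl group. On the right-hand side that partner stands as a secondary alcohol, with H1, O5, the difluoromethyl group and the methoxyphenyl group on C2, and the former H9 on O5.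

For both members alike, the right-hand side has two bonds that the left-hand side lacks, H1-C2 and H9-O5, and two bonds are gone, H1-C1 and O9-H9. C2-O5 drops to a single bond. C1-O9 rises to a double bond.

The one group that is changed is the aryl group on C2: a 3-methoxyphenyl group in the 3-methoxyphenyl member, a 2-methoxyphenyl group in the 2-methoxyphenyl member. On each side of each reaction this group sits directly on C2, an atom whose bonds change. The methoxy group within it stands further off. In the 3-methoxyphenyl member its oxygen is four bonds from C2, and in the 2-methoxyphenyl member three bonds from C2.

Neither the level nor the medium changes: each number is a reaction energy at B3LYP-D3(BJ)/def2-SVP in the gas phase; which member has the lower, that is the more negative, reaction energy is said only for differences above 1.0 kcal/mol; a reaction energy is, for both members, the difference between the separate, relaxed molecules of the two sides, left-hand side subtracted from right-hand side; structures are not part of the comparison: reactants and products are those of B3LYP-D3(BJ)/def2-SVP, and so are the harmonic frequencies; a molecule's zero-point-corrected energy takes in, beside the electronic energy, the energy that its harmonic vibrations keep at absolute zero.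

The 3-methoxyphenyl member has a reaction energy of -0.9 kcal/mol in electronic energy, the 2-methoxyphenyl member one of -4.2 kcal/mol; the 2-methoxyphenyl member's reaction energy is the lower of the two, by 3.3 kcal/mol.

For the reaction energy in the zero-point-corrected energy the calculation returns -1.7 kcal/mol for the 3-methoxyphenyl member and -4.7 kcal/mol for the 2-methoxyphenyl member; the two differ by 3.0 kcal/mol, with the 2-methoxyphenyl member the lower.

The difference, the 2-methoxyphenyl member's reaction energy less the 3-methoxyphenyl member's, is itself a reaction energy: that of a formal exchange, the 2-methoxyphenyl member's reaction run forwards and the 3-methoxyphenyl member's run backwards.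

From electronic energy to the zero-point-corrected energy, -0.8 kcal/mol is the shift of the 3-methoxyphenyl member's reaction energy and -0.5 kcal/mol that of the 2-methoxyphenyl member's; with its sign, the difference is -3.3 kcal/mol before and -3.0 kcal/mol after the change, 0.3 kcal/mol apart.

In this class, where 242 pairs of 215 reactions are counted, one reaction energy shifts by 0.3 kcal/mol and a pair's difference by 0.2 kcal/mol (median sizes); in eight pairs out of ten the difference changes by 0.4 kcal/mol at most; of 153 pairs with a lower member in electronic energy, that member is still the lower in the zero-point-corrected energy in 145, the other one in none, and the call is too close in 8; this pair was itself counted.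

If the pair is a new one of this class, no correction is applied: the difference in electronic energy is taken over in the zero-point-corrected energy, and eight times out of ten that misses by 0.4 kcal/mol or less; the ranking is kept in 145 of 153 ranked pairs; the 0.2 kcal/mol of a difference compares with 0.3 kcal/mol for a reaction energy on its own: larger, though not double; agreement between the two settings is counted; the accuracy of the harmonic treatment is a separate matter.

In this pair the difference changes by 0.3 kcal/mol, within the rule's 0.4 kcal/mol; and the 2-methoxyphenyl member keeps the lower reaction energy from electronic energy to the zero-point-corrected energy.

How often such an estimate holds was counted on some computed cases of the class; for further cases it may hold less often.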